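Take the step `C[c:1]1[n:6][n:9][c:11](-c2ccc(C(=O)Nc3[nH]c4c(c(-c5ccoc5)ncc4)n3)cc2)[n:5][n:4]1.CO[CH:3]=[CH2:7]>>c1cc2c(nc([nH]2)NC(=O)c2ccc(cc2)[C@:11]23[N:9]=[N:6][C@@:1](C)([C@H:3](OC)[CH2:7]3)[N:4]=[N:5]2)c(-c2ccoc2)n1`: which bonds change, how far have they changed at the transition state, and how high is the barrier?

In the substrate, C1 carries a methyl group and C11 carries a benzene ring. The para position of that benzene ring holds the amide carbonyl, and the amide nitrogen is bonded to a fused heterocycle that bears a furan ring. C1 sits between the ring nitrogens N6 and N4, and C11 sits between N9 and N5. In the methyl vinyl ether, C3 carries the methoxy group and C7 is a methylene end. The drawn product joins the methylene end C7 to the aryl-bearing C11, and the methoxy-bearing C3 to the methyl-bearing C1.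

This is a cycloaddition of an alkene to a tetrazine, as far as the bicycle that still holds nitrogen.

C11-C7 and C1-C3 are the new bonds. C7-C3 turns into a single bond. In the ring of the substrate, N9-C11, C11-N5, C1-N6 and C1-N4 each drop to a single bond, and N6-N9 and N5-N4 each rise to a double bond.

The two ends of the alkene carry different groups, and so do the two ring carbons. Do the new bonds have equal lengths at the transition state? C11-C7 at the transition state, 2.00 Å, is shorter than C1-C3, 2.22 Å. In the product, these bonds show a C11-C7 distance of 1.55 Å in the path's last minimum and a C1-C3 distance of 1.56 Å at the path's product end.

How far has each bond changed at the saddle point? For this question, bond orders (Wiberg) and charges were taken from GFN2-xTB. The new bonds show a C11-C7 bond order of 0.40 in the transition structure and a C1-C3 bond order of 0.24. The alkene bond shows a C7-C3 bond order of 1.44. Around C11, the ring has an N9-C11 bond order of 1.18 and a C11-N5 bond order of 1.19. Around C1, it has a C1-N6 bond order of 1.24 and a C1-N4 bond order of 1.25. The two nitrogen-nitrogen bonds show an N6-N9 bond order of 1.56 and an N5-N4 bond order of 1.53.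

Which partner gives up charge? The methyl vinyl ether has given up electron density at the transition state, and the substrate has taken up electron density at the saddle point.

How high does the barrier lie, and where does the step finish in energy?

Behind the coordinates and energies stands a neural network potential named OrbMol v2. The potential imitates ωB97M-V/def2-TZVPD. Energies and geometries both carry a correction from a small network taught on similar steps at the potential's target DFT level. For the energies, numbers mean gas-phase electronic energy, measured from the partners' complex. The computation returns a barrier that comes to 21.5 kcal/mol. For the step as a whole, it gives an energy of reaction of -10.4 kcal/mol, from one end of the path to the other. The barrier is counted from one arrangement and conformer of the partners, and a lower one may exist.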